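On seeing `CC(C)=C(C)O` next to `N=C=O`, the forecaster thought of the product at once. It reasoned that a new ketone group and a new amide group should make the step strongly downhill, and it inferred that the transition state should therefore resemble the reactants.

Let us put the labelled reaction on the board so that we all speak of the same atoms: `C[C:4]([OH:9])=[C:5](C)C.O=[C:3]=[NH:6]>>C[C:4](=[O:9])[C:5](C)(C)[C:3](=O)[NH2:6]`. Reading off the drawing, C5-C3 forms and N6-H9 forms, while O9-H9 breaks. C5-C4 and C3-N6 each drop to a single bond, and C4-O9 rises to a double bond. The reacting atoms C5, C4, O9, H9, N6 and C3 make a ring of six atoms at the transition state. The product is one molecule, `CC(=O)C(C)(C)C(N)=O`.

Now the rest of the forecast. The forecaster judged the enol carbon C5 to be a strong nucleophile, helped by the hydroxyl group and the methyl groups, and it judged C3 to be a good electrophile. It expected the carbon-carbon contact to be fairly long at the saddle point. It expected H9 to sit essentially on O9 there, with the bond to oxygen stretched only slightly. For the barrier, the forecaster argued that bending the isocyanic acid and making a quaternary centre at C5 would cost energy. It thought that attraction between the two partners and the choice of functional would pull the value down, so it guessed a small barrier. With the proton hardly shifted and the carbon-carbon distance long, the forecaster concluded that the transition state should be early.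

The RGD1 data set reports no path followed from this saddle point at a DFT level; it assigned the saddle point to this reaction with a trained classifier. The saddle point and the energies are the set's: electronic energies at B3LYP-D3/TZVP in the gas phase, each side as the set optimised it, each molecule on its own. Ours, at B3LYP-D3(BJ)/def2-SVP on the set's geometries, are the bond orders (Wiberg, IAO basis) and the IAO charges.

We begin with the new carbon-carbon bond. The optimised saddle point has C5-C3 measuring 2.06 Å at the transition state. On that distance, the forecast of 2.10 Å for C5-C3 was 0.04 Å too long, which counts as a hit. Its partner number is a bond order of 0.38 for C5-C3.

Next we look at the hydrogen between the two heteroatoms. On the oxygen side the geometry shows O9-H9 measuring 1.07 Å. The forecast of 1.03 Å for O9-H9 was 0.04 Å too short, which counts as a hit. On the nitrogen side we find N6-H9 measuring 1.51 Å, and the two bonds to H9 carry a bond order of 0.59 for O9-H9 and a bond order of 0.28 for N6-H9.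

The skeleton of the ring deserves a glance as well. In the enol part we read a bond order of 1.36 for C5-C4 and a bond order of 1.28 for C4-O9, and in the isocyanic acid part a bond order of 1.62 for C3-N6.

How far has each of the three forming and breaking bonds come? In shares of the change: C5-C3 has made 43% of its change in bond order, N6-H9 has made 32% of its change in bond order, and O9-H9 has made 32% of its change in bond order. Over all three, the three forming and breaking bonds have made 36% of their change in bond order on average. As to where the saddle point stands between the two sides, the blind forecast that the transition state would be early holds: the transition state is early.

That leaves the energies. Between reactants and product the calculation gives a reaction energy of -27.7 kcal/mol. For the way back we have a reverse barrier of 39.4 kcal/mol above the product. In the forward direction the saddle point comes with a barrier of 11.6 kcal/mol above the separate reactants. For this last quantity, the blind forecast of 7.0 kcal/mol for the barrier was 4.6 kcal/mol too low.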